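`C=[C:5]1[C:3](=O)[NH:8][CH:6]1C`

Which bonds change in this step, and what does its barrier say for a further step of the same class? The ring in which the bonds change runs through C3, N8, C6 and C5 in the reaction `C=[C:5]1[C:3](=O)[NH:8][CH:6]1C>>[H]/[N:8]=[CH:6]/C.C=[C:5]=[C:3]=O`. In this step, as in every member of its class, a carbon-carbon bond breaks, a carbon-nitrogen bond breaks, a carbon-carbon single bond becomes a double bond and a carbon-nitrogen single bond becomes a double bond; the members are steps that start from one molecule, all from two public data sets and recomputed here. Of a structure only the changing bonds, and which of them have an atom in common, decide on membership; 9 non-hydrogen atoms is the largest member's size.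

The reactant `C=[C:5]1[C:3](=O)[NH:8][CH:6]1C` is a cyclic amide with a ring of four atoms, all joined by single bonds. C3 is the carbonyl carbon, with its oxygen outside the ring, and it is bonded to N8 and C5. N8 bears one hydrogen and is bonded to C6. C6 bears one hydrogen and a methyl group and is bonded to C5. C5 bears a methylene group outside the ring through a double bond.

C6-C5 breaks, and N8-C3 breaks; these two bonds share no atom and lie on opposite sides of the ring. C3-C5 rises to a double bond, and C6-N8 rises to a double bond. At the saddle point the reacting atoms form a ring of four atoms. The products are two molecules. In the imine `[H]/[N:8]=[CH:6]/C`, C6 bears its methyl group and one hydrogen and has a new double bond to N8, which bears one hydrogen. In `C=[C:5]=[C:3]=O`, C3 has double bonds to C5 and to its oxygen, and C5 has double bonds to C3 and to the methylene carbon.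

In this class one molecule passes through the saddle point; its barriers here are measured from the minimum at the reactant end of the path, at B3LYP-D3(BJ)/def2-SVP, on that level's own geometries and harmonic frequencies, the gas ideal at 1 atm, 298.15 K. Three terms lead from the electronic barrier to the free energy of activation: zero-point energy, thermal enthalpy, and minus the temperature times the entropy, each as a change. This step's barrier goes from 74.1 kcal/mol in electronic energy to 70.2 kcal/mol in free energy: by -3.9 kcal/mol. Taken alone the entropy term amounts to -1.2 kcal/mol; with one molecule, translation is kept and rotation nearly so, and what changes is vibration. Four in five of 77 counted steps of the class show a correction from -4.7 kcal/mol to -2.2 kcal/mol, median -3.5 kcal/mol; this step's correction lies inside that range. The rule to carry over: electronic barrier less 3.5 kcal/mol gives the barrier in free energy, within 1.3 kcal/mol for at least four in five counted steps. What the median correction gives here, 70.6 kcal/mol, misses the computed 70.2 kcal/mol by 0.4 kcal/mol: inside the margin.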